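`O=[C:1]=[CH:9]F.C[Si](C)(C)OC[CH:7]=[O:6]`

The two reactions differ in one atom: the halogen on C9 is fluorine in the ketene `O=C=CF` and bromine in the ketene `O=C=CBr`. The partner in both is the aldehyde `C[Si](C)(C)OCC=O`. The fluoro member runs as `O=[C:1]=[CH:9]F.C[Si](C)(C)OC[CH:7]=[O:6]>>C[Si](C)(C)OC[C@H:7]1[C@@H:9](F)[C:1](=O)[O:6]1`, the bromo member as `O=[C:1]=[CH:9]Br.C[Si](C)(C)OC[CH:7]=[O:6]>>C[Si](C)(C)OC[C@H:7]1[C@@H:9](Br)[C:1](=O)[O:6]1`. Each product holds a four-membered lactone ring. In the same step, C9-C7 forms and C1-O6 forms, while C9-C1 drops to a single bond and C7-O6 drops to a single bond. Read around the ring, the atoms run O6, C1, C9, C7 and back to O6, and the silyl ether chain on C7 is common to both members. The halogen sits directly on a reacting atom: C9 gains the new bond to C7. C1, its neighbour, carries no halogen and gains the bond to O6.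

What does exchanging fluorine for bromine at C9 do to the barrier? Does the bond at C9 respond at the transition state, or the bond at C1, one atom further off? Where does the step end?

Throughout, the level is ωB97M-V/def2-TZVP//B3LYP-D3(BJ)/def2-SVP in the gas phase and the energies are given in electronic energy, unless something else is named; a barrier is counted from the separated molecules. In the calculation, going from the fluoro member to the bromo member raises the barrier in electronic energy above the separated molecules at ωB97M-V/def2-TZVP//B3LYP-D3(BJ)/def2-SVP in the gas phase by 7.2 kcal/mol, from 10.1 kcal/mol to 17.3 kcal/mol.

Attention turns to the two transition states, beginning at the atom that carries the halogen. By bond order is meant the Wiberg bond order in the IAO basis, at B3LYP-D3(BJ)/def2-SVP. The optimised structures have C9-C7 at 2.35 Å and C1-O6 at 1.86 Å at the transition state of the fluoro member, beside C9-C7 at 2.34 Å and C1-O6 at 1.75 Å at the transition state of the bromo member. Set side by side, the two members are about the same in the C9-C7 distance and the synchronicity, all at the transition state. The next bond to look at stands one atom along from the halogen, at C1: C1-O6 at the transition state of the fluoro member, 1.86 Å, is longer than that bond at the transition state of the bromo member, 1.75 Å. How far have the two new bonds come on the bond-order scale? The mean share of their change in bond order that the two forming bonds have made at the transition state of the bromo member, 35%, is larger than that at the transition state of the fluoro member, 29%, and the transition state is early in both members.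

Two comparisons remain, the products and a second pair of barriers. The step ends at the lactone, and the reaction energy in electronic energy between the separate, relaxed molecules of the two sides at ωB97M-V/def2-TZVP//B3LYP-D3(BJ)/def2-SVP in the gas phase for the bromo member, -38.3 kcal/mol, is higher than that for the fluoro member, -46.4 kcal/mol. Beside these stands the second pair: the barrier in electronic energy above the separated molecules at B3LYP-D3(BJ)/def2-SVP in the gas phase for the bromo member, 11.9 kcal/mol, is higher than that for the fluoro member, 4.7 kcal/mol.

Does the C1-O6 distance at the transition state go along with the barrier here?

In this pair the lower barrier in electronic energy above the separated molecules at ωB97M-V/def2-TZVP//B3LYP-D3(BJ)/def2-SVP in the gas phase goes with the longer C1-O6 distance at the transition state.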